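The structures of `COC(=O)[C:8]1=[C:4](c2ccoc2)[N:2](C)[C:3](=[O:7])[C:6]1=[O:10]>>COC(=O)[C:8](/[C:4](c1ccoc1)=[N:2]/C)=[C:6]=[O:10].[C-:3]#[O+:7]` place a methyl group on N2, a furan ring on C4 and a methyl ester group on C8. The reactant `COC(=O)[C:8]1=[C:4](c2ccoc2)[N:2](C)[C:3](=[O:7])[C:6]1=[O:10]` holds a five-membered ring of N2, C3, C6, C8 and C4. Its two ring carbonyl groups stand side by side: C3 bears O7 and is bonded to N2 and C6, while C6 bears O10 and is bonded to C3 and C8. C4 and C8 share the one carbon-carbon double bond of this ring, and N2 is attached to C4, the ring carbon that carries the furan. As drawn, from left to right, this step is a loss of carbon monoxide from a pyrrole-2,3-dione to an imidoylketene.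

Two bonds of the ring break, N2-C3 and C3-C6, and no bond forms. The five-membered ring opens at N2, and C3 departs with O7 attached. C3-O7, a double bond in the reactant, rises to the triple bond of carbon monoxide, `[C-]#[O+]`. In the remaining fragment, N2-C4 rises to a double bond, C8-C4 drops to a single bond and C6-C8 rises to a double bond. The open-chain product `C/[N:2]=[C:4](/[C:8](=[C:6]=[O:10])C(=O)OC)c1ccoc1` thus carries two new units. One is the carbon-nitrogen double bond, with the methyl group on N2 and the furan ring on C4. The other is a cumulated chain of C8, C6 and O10, in which C6 bears only C8 and O10, and C8 bears the ester group and C4.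

On geometries from B3LYP-D3(BJ)/def2-SVP throughout: electronic energies in the gas phase, with barriers from the reactant at its lowest located minimum. From M06-2X/def2-TZVP to ωB97M-V/def2-TZVP this step's barrier goes from 44.7 kcal/mol to 44.6 kcal/mol: by -0.1 kcal/mol. The 84 steps of its class computed alike show +0.1 kcal/mol in the median for that change, eight of ten between -0.3 kcal/mol and +0.5 kcal/mol: this step lies inside that span. Between M06-2X/def2-TZVP and ωB97M-V/def2-TZVP the class's median move is small, +0.1 kcal/mol: on a next step of this class computed alike it is the allowance that counts: 0.4 kcal/mol around the barrier at M06-2X/def2-TZVP with the median added, as in eight of ten or more of these steps. Tried on this step: 44.8 kcal/mol expected, 44.6 kcal/mol found at ωB97M-V/def2-TZVP: off by 0.2 kcal/mol, inside the allowance.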